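Bonds to make and break in `CC[C:4](CC(F)F)([CH2:1]C)[S@:3](C)=[O:8]>>CC/[C:4](CC(F)F)=[CH:1]/C.C[S:3][OH:8]`: H1-O8 forms, H1-C1 breaks and C4-S3 breaks. C1-C4 rises to a double bond, and S3-O8 drops to a single bond. Reading the drawing: C4 carries two ethyl groups, a difluoroethyl group and the sulfur; C1 is the methylene of one of those ethyl groups; O8 is the oxygen on S3, and S3 keeps its methyl group. So H1 travels from C1 to O8, and the two products are `C/C=C(/CC)CC(F)F` and `CSO`.

The step drawn here, read from left to right, is a sulfoxide syn elimination.

What I want to pin down for this one saddle point: how high is the barrier? Which number do I quote once the other kinds of energy come in? How far does the figure move between methods on the same structures? And where does the step end relative to the reactant?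

Convention, so that later-me mixes nothing up. Unless something else is named, an energy here is an electronic energy at ωB97M-V/def2-TZVP on geometries from B3LYP-D3(BJ)/def2-SVP in the gas phase and a barrier is counted from the reactant at its lowest located minimum. On that footing the step costs a barrier of 33.1 kcal/mol in electronic energy above the reactant at its lowest located minimum at ωB97M-V/def2-TZVP//B3LYP-D3(BJ)/def2-SVP in the gas phase.

Now the kinds of energy, one at a time. Zero-point energy is the vibrational energy a molecule keeps even in its lowest vibrational state. With it included, the saddle point stands at a barrier of 29.0 kcal/mol in electronic energy with zero-point energy above the reactant at its lowest located minimum at ωB97M-V/def2-TZVP//B3LYP-D3(BJ)/def2-SVP in the gas phase. Enthalpy is the next stop, with a barrier of 29.1 kcal/mol in enthalpy above the reactant at its lowest located minimum at ωB97M-V/def2-TZVP//B3LYP-D3(BJ)/def2-SVP in the gas phase. Free energy comes next, with a barrier of 28.4 kcal/mol in free energy (harmonic, 1 atm) above the reactant at its lowest located minimum at ωB97M-V/def2-TZVP//B3LYP-D3(BJ)/def2-SVP in the gas phase. Giving the low modes their own treatment yields a barrier of 28.6 kcal/mol in free energy (low modes after Grimme, 1 atm) above the reactant at its lowest located minimum at ωB97M-V/def2-TZVP//B3LYP-D3(BJ)/def2-SVP in the gas phase. The standard state is the final switch, and the harmonic treatment there stands at a barrier of 28.4 kcal/mol in free energy (harmonic, 1 M) above the reactant at its lowest located minimum at ωB97M-V/def2-TZVP//B3LYP-D3(BJ)/def2-SVP in the gas phase. The other treatment of the low modes, at that same standard state, comes to a barrier of 28.6 kcal/mol in free energy (low modes after Grimme, 1 M) above the reactant at its lowest located minimum at ωB97M-V/def2-TZVP//B3LYP-D3(BJ)/def2-SVP in the gas phase.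

The method that made the geometries gets its own note, as shifts in the same order. At B3LYP-D3(BJ)/def2-SVP in the gas phase, electronic energy with zero-point energy in place of electronic energy lowers the barrier, counted from the reactant at its lowest located minimum, by 4.1 kcal/mol. Next, at B3LYP-D3(BJ)/def2-SVP in the gas phase, enthalpy in place of electronic energy lowers the barrier, counted from the reactant at its lowest located minimum, by 4.0 kcal/mol. For the harmonic treatment, at B3LYP-D3(BJ)/def2-SVP in the gas phase, free energy (harmonic, 1 atm) in place of electronic energy lowers the barrier, counted from the reactant at its lowest located minimum, by 4.7 kcal/mol. For the low-mode treatment, at B3LYP-D3(BJ)/def2-SVP in the gas phase, free energy (low modes after Grimme, 1 atm) in place of electronic energy lowers the barrier, counted from the reactant at its lowest located minimum, by 4.5 kcal/mol.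

On to the methods, with the structures held fixed. One set of structures, the saddle point and the minima on both sides as optimised at B3LYP-D3(BJ)/def2-SVP, gives a barrier in electronic energy above the reactant at its lowest located minimum in the gas phase of 21.7 kcal/mol at B3LYP-D3(BJ)/def2-SVP, 24.5 kcal/mol at B3LYP-D3(BJ)/6-31G(d), 32.0 kcal/mol at M06-2X/def2-TZVP, 27.1 kcal/mol at ωB97X-D/def2-SVP and 33.1 kcal/mol at ωB97M-V/def2-TZVP. Each of these also goes down as a shift against the method behind the geometries. Keeping the functional and changing the basis, set against B3LYP-D3(BJ)/def2-SVP, B3LYP-D3(BJ)/6-31G(d)//B3LYP-D3(BJ)/def2-SVP raises the barrier, counted from the reactant at its lowest located minimum, by 2.8 kcal/mol; both barriers are in electronic energy in the gas phase. Next, set against B3LYP-D3(BJ)/def2-SVP, ωB97X-D/def2-SVP//B3LYP-D3(BJ)/def2-SVP raises the barrier, counted from the reactant at its lowest located minimum, by 5.4 kcal/mol; both barriers are in electronic energy in the gas phase. And for the remaining functional, set against B3LYP-D3(BJ)/def2-SVP, M06-2X/def2-TZVP//B3LYP-D3(BJ)/def2-SVP raises the barrier, counted from the reactant at its lowest located minimum, by 10.3 kcal/mol; both barriers are in electronic energy in the gas phase.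

That covers the climb, which leaves the question of where the step leads.

The step has a 5.4 kcal/mol reaction energy in electronic energy between the minima at the two ends of the path at ωB97M-V/def2-TZVP//B3LYP-D3(BJ)/def2-SVP in the gas phase. The path also shows a -3.9 kcal/mol reaction energy in electronic energy between the minima at the two ends of the path at B3LYP-D3(BJ)/def2-SVP in the gas phase.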